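Let us hold the bonds against the drawing, `C[O:7][C:1]Cl.C[SiH:9](C)c1ccccc1Cl>>C[O:7][C@H:1](Cl)[Si:9](C)(C)c1ccccc1Cl`: C1-Si9 and C1-H9 form, and Si9-H9 breaks. As drawn, from left to right, this step is an insertion of a singlet carbene into the Si-H bond of a hydrosilane. Partner A is `C[O:7][C:1]Cl`, which bears C1 and O7, and partner B is `C[SiH:9](C)c1ccccc1Cl`, which bears H9 and Si9.

Look at what stands around the reacting atoms. C1 carries O7 and a chlorine, and O7 carries a methyl group. Si9 carries two methyl groups, a benzene ring with a chlorine ortho to the silicon, and H9. In the product, C1 holds four neighbours: O7, the chlorine, Si9 and the former H9. So the silicon and the hydrogen both end up on the one carbon.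

That leaves us with open questions on the board. Is there one crest on the way from the two molecules to the product, or several? The path has a single stage. What does the structure at that crest look like? The optimised transition state has a single imaginary frequency of 216i cm-1 and lengths of 2.19 Å for C1-Si9 and 1.79 Å for C1-H9 and 1.55 Å for Si9-H9 at the transition state. The ends of the path give us the scale: an Si9-H9 distance of 1.49 Å at the reactant end of the path, a C1-Si9 distance of 1.92 Å at the product end of the path and a C1-H9 distance of 1.10 Å.

Now let us ask how far each bond has travelled. By bond order is meant the Wiberg bond order in the IAO basis, by charge the IAO charge, at B3LYP-D3(BJ)/def2-SVP. C1-Si9 stands at 50% of its change in bond order at the transition state, C1-H9 stands at 30% of its change in bond order, and Si9-H9 stands at 33% of its change in bond order. How do the three bonds rank against each other? At the transition state, C1-H9 is less advanced than C1-Si9, and at the transition state, C1-Si9 is further along than Si9-H9. Si9-H9 and C1-H9 are about equally far along at the transition state. And where does that put the structure between the two ends? On average the three forming and breaking bonds stand at 38% of their change in bond order at the transition state, and the transition state is early.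

O7 sits directly on C1: what does that link look like at this point? The calculation finds an O7-C1 bond order of 1.34 at the transition state. Which partner gives electrons? Partner B has given up 0.08 e of charge at the transition state, and partner A has taken up 0.08 e of charge at the transition state.

How high is the climb, then? Here the level is M06-2X/def2-TZVP//B3LYP-D3(BJ)/def2-SVP in the gas phase, energies are told in electronic energy and a barrier is measured from the separated molecules, save where something else is named. For this step we arrive at a barrier that comes to 6.4 kcal/mol above the separated molecules, in electronic energy at M06-2X/def2-TZVP//B3LYP-D3(BJ)/def2-SVP in the gas phase. What does it cost to bend each partner into shape, and what comes back from their contact? The 3.8 kcal/mol of electronic energy to distort partner A, the 10.0 kcal/mol of electronic energy to distort partner B and the electronic interaction energy of -9.5 kcal/mol between them add up to the barrier of 4.3 kcal/mol in electronic energy above the separated molecules at B3LYP-D3(BJ)/def2-SVP in the gas phase.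

Where does the step end, once C1 holds all four neighbours? The step closes with a reaction energy of -63.7 kcal/mol between the separate, relaxed molecules of the two sides, in electronic energy at M06-2X/def2-TZVP//B3LYP-D3(BJ)/def2-SVP in the gas phase.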